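The methylthio member is drawn as `COC(=O)[N-:6]/[N+:7](C)=[N:8]/C.CS[C:1]#[CH:2]>>COC(=O)[N:6]1[N:7](C)[N:8](C)[C:1](SC)=[CH:2]1`, and the trifluoromethyl member as `COC(=O)[N-:6]/[N+:7](C)=[N:8]/C.FC(F)(F)[C:1]#[CH:2]>>COC(=O)[N:6]1[N:7](C)[N:8](C)[C:1](C(F)(F)F)=[CH:2]1`. The two reactions shown share their class: either one, taken from left to right as drawn, is a 1,3-dipolar cycloaddition of an azimine to an alkyne.

What stays the same in both reactions is the azimine on the left-hand side: a chain of N6, N7 and N8, with the negative formal charge on N6, which also bears the methoxycarbonyl group, the positive formal charge on N7, and one methyl group each on N7 and N8. Its partner on that side, in both members, is a terminal alkyne, with hydrogen on C2 and the varied group on C1. The right-hand side of each reaction is one neutral molecule holding a ring of five atoms: N6, N7, N8, C1 and C2. Two bonds are new there in both members, N8-C1 and N6-C2. N8-N7, double on the left-hand side, drops to a single bond, and C1-C2, triple on the left-hand side, is a double bond on the right-hand side. The formal charges on N6 and N7 are gone, and no bond between the labelled atoms is lost altogether. The one group that is changed is the substituent on C1: the methylthio group, attached through sulfur, in the methylthio member, and the trifluoromethyl group, attached through its carbon, in the trifluoromethyl member. On the left-hand side this group stands on an alkyne carbon, itself an atom whose bonds change. On the right-hand side it stands on that same C1, at one end of the new bond N8-C1 and next to C2, which carries the other new bond.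

A reaction energy is, for both members, the difference between the separate, relaxed molecules of the two sides, left-hand side subtracted from right-hand side; only the level changes; the reaction energies stay electronic and in the gas phase; the four numbers rest on the structures optimised at B3LYP-D3(BJ)/def2-SVP; reaction energies are ranked with their signs, the more negative being the lower, and not ranked at 1.0 kcal/mol or less apart. Taken at B3LYP-D3(BJ)/def2-SVP, the reaction energy is -66.6 kcal/mol in the methylthio member's case and -71.1 kcal/mol in the trifluoromethyl member's; the difference comes to 4.5 kcal/mol, and the lower value belongs to the trifluoromethyl member. For the reaction energy at ωB97M-V/def2-TZVP the calculation returns -64.6 kcal/mol for the methylthio member and -68.9 kcal/mol for the trifluoromethyl member: a difference of 4.3 kcal/mol, and the trifluoromethyl member lies lower. The difference, the trifluoromethyl member's reaction energy less the methylthio member's, is itself a reaction energy: that of a formal exchange, the trifluoromethyl member's reaction run forwards and the methylthio member's run backwards. Putting ωB97M-V/def2-TZVP in place of B3LYP-D3(BJ)/def2-SVP shifts the methylthio member's reaction energy by +2.0 kcal/mol and the trifluoromethyl member's by +2.2 kcal/mol; that takes the difference from -4.5 kcal/mol to -4.3 kcal/mol: a change of 0.2 kcal/mol. In this class, where 570 pairs of 377 reactions are counted, by size, reaction energies shift by 1.6 kcal/mol in the median and differences change by 1.1 kcal/mol; eight in ten differences change by no more than 2.0 kcal/mol; a lower member can be named at B3LYP-D3(BJ)/def2-SVP in 447 pairs: at ωB97M-V/def2-TZVP the same member is lower in 417, the other in 1, and the call is too close in 29; this pair is part of that count. For one more pair from the class, the difference at B3LYP-D3(BJ)/def2-SVP serves as the estimate at ωB97M-V/def2-TZVP, to within 2.0 kcal/mol eight times out of ten; in 417 of the 447 ranked pairs the lower member stays the same; one reaction energy alone shifts by 1.6 kcal/mol in the median, more than the 1.1 kcal/mol of a difference but short of double; the counts compare one setting with the other and give no verdict on either level. For this pair the rule is off by 0.2 kcal/mol, a miss within the 2.0 kcal/mol that covers eight pairs in ten; at B3LYP-D3(BJ)/def2-SVP as at ωB97M-V/def2-TZVP, the lower reaction energy belongs to the trifluoromethyl member.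

How often such an estimate holds was counted on some computed cases of the class; for further cases it may hold less often.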